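`N#C[C:9]1=[C:3](OC(F)(F)F)[C@@H:1]2O[C@H:4]1[CH:2]=[CH:7]2`

How high is the barrier of this step, and how far does the number shift from one level of theory to the next?

Start with the drawing. The cyano group sits on C9 and the trifluoromethoxy group on C3, and these two carbons share a double bond. Next to them stand the bridgehead carbons: C4 is bonded to C9, and C1 is bonded to C3. An oxygen bridge joins C1 and C4, and the last bridge is C2 and C7, which carry only hydrogens and share a double bond of their own.

Here is the step: `N#C[C:9]1=[C:3](OC(F)(F)F)[C@@H:1]2O[C@H:4]1[CH:2]=[CH:7]2>>N#C[c:9]1[c:3](OC(F)(F)F)[cH:1]o[cH:4]1.[CH:7]#[CH:2]`.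

Two bonds break, C1-C7 and C4-C2, and the C2-C7 unit leaves as the alkyne. In the five-membered ring that stays, C3-C9 drops to a single bond, C1-C3 rises to a double bond and C9-C4 rises to a double bond.

The step drawn here, read from left to right, is a retro-Diels-Alder loss of an alkyne from a 7-oxanorbornadiene to a furan.

The saddle point and the minima on both sides were optimised at B3LYP-D3(BJ)/def2-SVP, and every other level is a single point on those geometries. Two questions are open. How high does the saddle point stand above the reactant? And how far does that number shift with the level?

For the numbers, read every energy as electronic energy at B3LYP-D3(BJ)/def2-SVP in the gas phase unless the sentence names something else, and every barrier as measured from the reactant at its lowest located minimum. The climb to the saddle point comes out as a barrier of 39.4 kcal/mol above the reactant at its lowest located minimum, in electronic energy at B3LYP-D3(BJ)/def2-SVP in the gas phase. For the step as a whole, the calculation gives a reaction energy of 19.9 kcal/mol between the separate, relaxed molecules of the two sides, in electronic energy at B3LYP-D3(BJ)/def2-SVP in the gas phase.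

Now take the dispersion term away. This single point yields a barrier of 39.6 kcal/mol above the reactant at its lowest located minimum, in electronic energy at B3LYP/def2-SVP//B3LYP-D3(BJ)/def2-SVP in the gas phase. The two sides of the step stand apart by a reaction energy of 14.4 kcal/mol between the separate, relaxed molecules of the two sides, in electronic energy at B3LYP/def2-SVP//B3LYP-D3(BJ)/def2-SVP in the gas phase. At B3LYP-D3(BJ)/def2-SVP, in electronic energy, the D3(BJ) dispersion term moves the barrier, counted from the reactant at its lowest located minimum, by 0.2 kcal/mol, which counts as about the same.

Next comes a different functional. The saddle point now stands at a barrier of 40.6 kcal/mol above the reactant at its lowest located minimum, in electronic energy at M06-2X/6-311+G(d,p)//B3LYP-D3(BJ)/def2-SVP in the gas phase. The whole step comes to a reaction energy of 18.5 kcal/mol between the separate, relaxed molecules of the two sides, in electronic energy at M06-2X/6-311+G(d,p)//B3LYP-D3(BJ)/def2-SVP in the gas phase. From B3LYP-D3(BJ)/def2-SVP to M06-2X/6-311+G(d,p)//B3LYP-D3(BJ)/def2-SVP the barrier, counted from the reactant at its lowest located minimum, rises by 1.2 kcal/mol; both barriers are in electronic energy in the gas phase.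

Keep that functional and change the basis set. Here the climb comes out as a barrier of 40.3 kcal/mol above the reactant at its lowest located minimum, in electronic energy at M06-2X/def2-TZVP//B3LYP-D3(BJ)/def2-SVP in the gas phase. The two sides are separated by a reaction energy of 16.9 kcal/mol between the separate, relaxed molecules of the two sides, in electronic energy at M06-2X/def2-TZVP//B3LYP-D3(BJ)/def2-SVP in the gas phase. From B3LYP-D3(BJ)/def2-SVP to M06-2X/def2-TZVP//B3LYP-D3(BJ)/def2-SVP the barrier, counted from the reactant at its lowest located minimum, moves by 0.9 kcal/mol, which counts as about the same; both barriers are in electronic energy in the gas phase.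

The last functional has two basis sets as well. The first single point there has a barrier of 45.2 kcal/mol above the reactant at its lowest located minimum, in electronic energy at PBE0-D3(BJ)/def2-SVP//B3LYP-D3(BJ)/def2-SVP in the gas phase. For the step as a whole it has a reaction energy of 29.2 kcal/mol between the separate, relaxed molecules of the two sides, in electronic energy at PBE0-D3(BJ)/def2-SVP//B3LYP-D3(BJ)/def2-SVP in the gas phase. From B3LYP-D3(BJ)/def2-SVP to PBE0-D3(BJ)/def2-SVP//B3LYP-D3(BJ)/def2-SVP the barrier, counted from the reactant at its lowest located minimum, rises by 5.8 kcal/mol; both barriers are in electronic energy in the gas phase.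

That leaves the second basis set. The saddle point stands at a barrier of 43.9 kcal/mol above the reactant at its lowest located minimum, in electronic energy at PBE0-D3(BJ)/def2-TZVP//B3LYP-D3(BJ)/def2-SVP in the gas phase. The whole step comes to a reaction energy of 26.0 kcal/mol between the separate, relaxed molecules of the two sides, in electronic energy at PBE0-D3(BJ)/def2-TZVP//B3LYP-D3(BJ)/def2-SVP in the gas phase. From B3LYP-D3(BJ)/def2-SVP to PBE0-D3(BJ)/def2-TZVP//B3LYP-D3(BJ)/def2-SVP the barrier, counted from the reactant at its lowest located minimum, rises by 4.5 kcal/mol; both barriers are in electronic energy in the gas phase.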